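`FC(F)(F)[C:3]#[N+:1][O-:4].C[C:6]1=[CH:8]CCCC1=O>>C[C@:6]12C(=O)CCC[C@H:8]1[O:4][N:1]=[C:3]2C(F)(F)F`

`FC(F)(F)[C:3]#[N+:1][O-:4].O=C1CCC[CH:8]=[C:6]1Cl>>O=C1CCC[C@H:8]2[O:4][N:1]=[C:3](C(F)(F)F)[C@@:6]12Cl`

The two reactions drawn here belong to one class: read from left to right, each is a 1,3-dipolar cycloaddition of a nitrile oxide to an alkene.

The single change sits on C6: the methyl member has a methyl group there, the chloro member a chlorine atom. The rest of the two drawings is shared. Each member starts from the same nitrile oxide, a chain of three atoms: C3 bears a trifluoromethyl group and is triple-bonded to N1, which has a positive charge, and N1 holds O4, which has a negative one. Its partner is a six-membered ring ketone with one carbon-carbon double bond, C6-C8. C6 stands next to the carbonyl carbon; C8 carries one hydrogen and connects through three methylene groups back to the carbonyl carbon.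

In both members two bonds form: C3-C6 joins the carbon end of the nitrile oxide to the alkene carbon that bears the changed group, and O4-C8 joins its oxygen end to the other alkene carbon. The double bond C6-C8 drops to a single bond, and the triple bond C3-N1 becomes a double bond. No bond breaks apart and no atom leaves. The changed group therefore stands directly on an atom that gains a bond.

Each product has two rings sharing C6 and C8: the six-membered ketone ring and a new five-membered ring running C6, C3, N1, O4, C8. C3 keeps its trifluoromethyl group. C6 ends up with four single bonds: to C3, to C8, to the carbonyl carbon, and to the methyl group in the methyl member or the chlorine atom in the chloro member.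

Gaps of 1.0 kcal/mol or less are left uncalled; both levels are asked on one set of geometries, optimised at B3LYP-D3(BJ)/def2-SVP; electronic energy and the gas phase hold for every barrier here; both members' barriers are counted from the separated molecules.

The methyl member comes to a barrier of 6.1 kcal/mol at B3LYP-D3(BJ)/def2-SVP, the chloro member to one of 7.7 kcal/mol; the methyl member's is the lower by 1.6 kcal/mol.

For the methyl member the barrier at B3LYP-D3(BJ)/def2-TZVP is 10.3 kcal/mol, for the chloro member it is 11.8 kcal/mol; between the two lies a gap of 1.5 kcal/mol, the methyl member being the lower.

With the change of level the methyl member's barrier moves by +4.2 kcal/mol and the chloro member's by +4.1 kcal/mol; with its sign, as the chloro member's barrier less the methyl member's, the gap reads +1.6 kcal/mol and then +1.5 kcal/mol: a move of 0.1 kcal/mol.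

With 781 pairs of 884 reactions of this class counted, the median size of a barrier's move is 2.8 kcal/mol, that of a gap's move 0.3 kcal/mol; 0.7 kcal/mol or less holds for eight of ten gaps; where the gap is called at B3LYP-D3(BJ)/def2-SVP, in 445 pairs, the order holds at B3LYP-D3(BJ)/def2-TZVP in 378, turns in none and is too close to call in 67; this pair is one of those counted.

If a further pair of this class is in question, the estimate of the gap at B3LYP-D3(BJ)/def2-TZVP is the gap at B3LYP-D3(BJ)/def2-SVP, to within 0.7 kcal/mol in eight cases of ten; a single barrier is another matter: its median move, 2.8 kcal/mol, is at least twice the gap's, 0.3 kcal/mol; these numbers leave aside how near either level comes to the truth.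

Here the gap moves by 0.1 kcal/mol and so lies within the 0.7 kcal/mol that eight of ten keep; and the order stands: the lower barrier is the methyl member's at B3LYP-D3(BJ)/def2-SVP and at B3LYP-D3(BJ)/def2-TZVP.

How often such an estimate holds was counted on some computed cases of the class; for further cases it may hold less often.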